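What could the forecaster see? The structures and the list of bonds that change were in view, and no number of the calculation was. The reaction as drawn is `C[CH:2](C)[C@H:8](N)[C@@H:5](N)[OH:3]>>C[CH:2](C)[C@@H:5](N)[C@H:8](N)[OH:3]`. In the reactant C8 bears an amino group and the isopropyl carbon C2, while C5 bears the other amino group and the hydroxyl oxygen O3. In the product C2 sits on C5 and O3 sits on C8, and both amino groups stay where they were. C8-C2 breaks and C5-O3 breaks, while C5-C2 forms and C8-O3 forms. The reacting atoms C2, O3, C5 and C8 form a ring of four atoms at the transition state.

What could be reasoned from that alone? The forecaster pictured C2 and O3 bridging C5 and C8 at once. The forecaster argued that a migrating alkyl carbon would have no lone pair or pi system to hold two partial bonds. The forecaster expected the hydroxyl oxygen to bridge more easily but to give up a strong carbon-oxygen bond. The forecaster thought that the amino lone pairs on C5 and C8 would lower the cost somewhat. The forecaster reasoned that matching connectivity on both sides should make the exchange thermoneutral and should put the transition state midway. It expected each migrating atom to stand about equally far from C5 and C8. It expected a bridging oxygen to stand closer to its partners than a bridging carbon. The forecaster concluded with one figure for the barrier, one length for C5-C2, one length for C8-O3 and a central transition state.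

Each of those items needs a number, and the place to begin is the geometry of the saddle point. Take the new bond to carbon. The path closes with C5-C2 measuring 1.55 Å at the product end of the path, and the optimised structure has C5-C2 measuring 2.28 Å at the transition state. The forecast of 2.10 Å for C5-C2 was 0.18 Å too short.

And the new bond to oxygen? The product minimum holds C8-O3 measuring 1.43 Å at the product end of the path, and the calculation places the atoms with C8-O3 measuring 2.17 Å at the transition state. The forecast of 1.95 Å for C8-O3 was 0.22 Å too short.

What about the two bonds on their way out? The path opens with C8-C2 measuring 1.55 Å at the reactant end of the path and C5-O3 measuring 1.43 Å. The optimised structure has C8-C2 measuring 2.25 Å at the transition state and C5-O3 measuring 2.19 Å.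

Distances alone are a poor ruler for comparing a carbon-carbon contact with a carbon-oxygen one. A second measure is needed, and the charges are IAO charges and the bond orders are of Wiberg's kind, in the IAO basis, at B3LYP-D3(BJ)/def2-SVP. For the forming bonds the saddle structure shows a bond order of 0.28 for C5-C2 at the transition state and a bond order of 0.20 for C8-O3. For the breaking bonds it shows a bond order of 0.29 for C8-C2 and a bond order of 0.19 for C5-O3.

How do those values stand against the two ends of the path? C5-C2 has covered 28% of the way to its product bond order, and C8-O3 has covered 20% of the way to its product bond order. C8-C2 has covered 70% of the way to its product bond order, and C5-O3 has covered 82% of the way to its product bond order. On average the four forming and breaking bonds stand at 50% of their change in bond order. The blind forecast that the transition state would be central holds: the transition state is central. Is there any intermediate to reckon with? The path has a single stage.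

What happens to the charge on the two atoms that move? The path opens with O3 with a charge of -0.56 e at the reactant end of the path and C2 with a charge of -0.08 e. The optimised structure has O3 with a charge of -0.84 e at the transition state and C2 with a charge of -0.19 e.

That leaves the question of cost, and for it the energy has to be defined. What follows is electronic energy at ωB97M-V/def2-TZVP on geometries from B3LYP-D3(BJ)/def2-SVP in the gas phase wherever nothing else is named, with each barrier counted from the minimum at the reactant end of the path. The exchange as a whole comes with a -0.4 kcal/mol reaction energy in electronic energy between the minima at the two ends of the path at ωB97M-V/def2-TZVP//B3LYP-D3(BJ)/def2-SVP in the gas phase. How high is the climb to the transition state? The barrier in electronic energy above the minimum at the reactant end of the path in the gas phase, always with the saddle point and the minima on both sides as optimised at B3LYP-D3(BJ)/def2-SVP, comes to 93.0 kcal/mol at B3LYP-D3(BJ)/def2-SVP, 99.5 kcal/mol at M06-2X/def2-TZVP and 97.6 kcal/mol at ωB97M-V/def2-TZVP. The blind forecast of 62.0 kcal/mol for the barrier in electronic energy above the minimum at the reactant end of the path at ωB97M-V/def2-TZVP//B3LYP-D3(BJ)/def2-SVP in the gas phase was 35.6 kcal/mol too low.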